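In the step `Fc1ccc2c(n[nH]c2c1)NCc1c([c:2]c(F)cc1)OC[CH:4]=[CH2:5]>>C1[CH:4][CH2:5][c:2]2c(O1)c(ccc2F)CNc1c2ccc(F)cc2[nH]n1`, one bond has to be made, C5-C2, and C5-C4 drops to a single bond; no bond has to break outright. The drawing shows a six-membered ring closure by an aryl radical onto an allyl group. Which groups sit next to the reacting atoms? C2 is the radical carbon of the benzene ring, and its two ring neighbours are the carbon bearing fluorine and the carbon bearing the ether oxygen. That oxygen carries the allyl group: a methylene group joined to C4, with C5 as the terminal methylene carbon of the double bond. The other neighbour of the oxygen-bearing carbon holds a methylene group, linked through an amino nitrogen to a fluorinated indazole. In the product C5 is bonded to C2, and C4, with one hydrogen, is the radical carbon.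

How far apart are C5 and C2 at the saddle, and how much has the double bond between C5 and C4 stretched there? The optimised transition state has C5-C2 measuring 2.33 Å at the saddle point, beside a C5-C4 distance of 1.34 Å at the saddle point. For comparison, the allyl double bond appears as C5-C4 at 1.32 Å at the reactant end. The two bonds in the finished ring appear as C5-C4 at 1.48 Å at the product end and C5-C2 at 1.51 Å in the path's last minimum.

How large is the barrier, and where does the step end? For the energies, counting starts at the reactant-side minimum, in gas-phase electronic energy. The source of the energies and geometries is a neural network potential, OrbMol v2. The calculation gives this ring closure a barrier that comes to 6.3 kcal/mol. The energy balance of the step is a -41.6 kcal/mol reaction energy between the two end minima. The path was traced from a single initial conformer. The potential imitates ωB97M-V/def2-TZVPD.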